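`Cl[C:7]1=[CH:6]C[CH:8]=[CH:3]1.O=[N+]([O-])[CH:2]=[CH2:5]`

Let me run this one slowly. The ring in which the bonds change has six atoms at the saddle point: C6, C7, C3, C8, C5, C2. I trace them on the drawn molecules. The diene `Cl[C:7]1=[CH:6]C[CH:8]=[CH:3]1` brings C6, C7, C3 and C8. A chlorine sits on C7. The alkene `O=[N+]([O-])[CH:2]=[CH2:5]` brings C2 and C5. The nitro group sits on C2.

Now the bonds. C6-C2 forms. C8-C5 forms. Inside the diene, C6-C7 drops to a single bond and C3-C8 drops to a single bond. Between them, C7-C3 rises to a double bond. In the alkene, C2-C5 drops to a single bond. The product is the bicycle `O=[N+]([O-])[C@@H]1C[C@H]2C=C(Cl)[C@@H]1C2`. The approach is exo.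

The saddle point and the minima on both sides were optimised at B3LYP-D3(BJ)/def2-SVP. The three other levels are single points on those geometries. I need a convention for the energies, and I fix it now: what follows is electronic energy at B3LYP-D3(BJ)/def2-SVP in the gas phase wherever nothing else is named, with each barrier counted from the separated molecules.

What is open? How far does the barrier of this step differ once I change the level? Which way does each shift go, and by how much?

I take the shifts one level at a time. I begin with the change of functional and basis set: going from B3LYP-D3(BJ)/def2-SVP to M06-2X/6-31G(d)//B3LYP-D3(BJ)/def2-SVP, in electronic energy in the gas phase, raises the barrier, counted from the separated molecules, by 2.0 kcal/mol. I keep that functional and change the basis set: going from B3LYP-D3(BJ)/def2-SVP to M06-2X/def2-TZVP//B3LYP-D3(BJ)/def2-SVP, in electronic energy in the gas phase, raises the barrier, counted from the separated molecules, by 6.0 kcal/mol. The remaining level is next: going from B3LYP-D3(BJ)/def2-SVP to ωB97X-D/def2-SVP//B3LYP-D3(BJ)/def2-SVP, in electronic energy in the gas phase, raises the barrier, counted from the separated molecules, by 4.4 kcal/mol.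

Now the barriers themselves, in the same order. On the geometries optimised at B3LYP-D3(BJ)/def2-SVP, the saddle point's and those of the minima on both sides, the barrier in electronic energy above the separated molecules in the gas phase comes to 5.5 kcal/mol at B3LYP-D3(BJ)/def2-SVP, 7.5 kcal/mol at M06-2X/6-31G(d), 11.5 kcal/mol at M06-2X/def2-TZVP and 9.8 kcal/mol at ωB97X-D/def2-SVP.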